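Read as drawn, `C/[CH:3]=[N+:1](/C)[O-:8].CO[CH:6]=[CH2:2]>>CO[C@@H:6]1[O:8][N:1](C)[C@@H:3](C)[CH2:2]1` puts a methyl group and a hydrogen on C3, which is double-bonded to N1. N1 carries a second methyl group and O8, with a formal positive charge on N1 and a formal negative charge on O8. In the other partner, C6 bears a methoxy group and is double-bonded to C2, a methylene end.

As drawn, from left to right, this step is a 1,3-dipolar cycloaddition of a nitrone to an alkene.

Two new bonds form, C3-C2 and O8-C6, and they close a five-membered ring of O8, N1, C3, C2 and C6. C3-N1 and C2-C6 each drop to a single bond.

The forecaster reasoned that the methoxy group should make this alkene react more easily than a plain alkene. It reasoned that the group would raise the energy of the filled pi orbital and narrow the gap to the acceptor orbital of the nitrone. The forecaster judged that the barrier should lie in the normal range for additions of this kind. It reasoned that a dispersion-inclusive functional would tend to lower a barrier for two molecules coming together. The forecaster reasoned that the reaction should run energetically downhill. It expected the exchange of two pi bonds for two sigma bonds to outweigh the cost of the new ring and the lost conjugation of the nitrone.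

Unless the sentence names something else, read every energy as electronic energy at ωB97M-V/def2-TZVP on geometries from B3LYP-D3(BJ)/def2-SVP in the gas phase and every barrier as measured from the separated molecules. The path computed for this step runs through the endo saddle point, though the exo one is lower in energy.

The calculation gives the step a barrier of 14.7 kcal/mol in electronic energy above the separated molecules at ωB97M-V/def2-TZVP//B3LYP-D3(BJ)/def2-SVP in the gas phase. On the height of the saddle point, the blind forecast of 13.0 kcal/mol for the barrier in electronic energy above the separated molecules at ωB97M-V/def2-TZVP//B3LYP-D3(BJ)/def2-SVP in the gas phase was 1.7 kcal/mol too low, which counts as a hit.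

That bare figure is the start of a series of kinds of energy. Next comes a barrier of 16.3 kcal/mol in electronic energy with zero-point energy above the separated molecules at ωB97M-V/def2-TZVP//B3LYP-D3(BJ)/def2-SVP in the gas phase. Enthalpy brings a barrier of 15.5 kcal/mol in enthalpy above the separated molecules at ωB97M-V/def2-TZVP//B3LYP-D3(BJ)/def2-SVP in the gas phase. Free energy brings a barrier of 29.3 kcal/mol in free energy (harmonic, 1 atm) above the separated molecules at ωB97M-V/def2-TZVP//B3LYP-D3(BJ)/def2-SVP in the gas phase. The treatment of low modes gives a barrier of 29.4 kcal/mol in free energy (low modes after Grimme, 1 atm) above the separated molecules at ωB97M-V/def2-TZVP//B3LYP-D3(BJ)/def2-SVP in the gas phase.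

For dissolved molecules, the standard state of a free energy is the reference concentration at which each species is counted. On that footing the harmonic treatment gives a barrier of 27.4 kcal/mol in free energy (harmonic, 1 M) above the separated molecules at ωB97M-V/def2-TZVP//B3LYP-D3(BJ)/def2-SVP in the gas phase. The treatment of low modes then gives a barrier of 27.5 kcal/mol in free energy (low modes after Grimme, 1 M) above the separated molecules at ωB97M-V/def2-TZVP//B3LYP-D3(BJ)/def2-SVP in the gas phase.

The zero of the count is a choice as well. At the reactant end of the path the two partners form a complex, a minimum of its own. Counted from the complex of the two partners the barrier in electronic energy at B3LYP-D3(BJ)/def2-SVP in the gas phase is 7.5 kcal/mol higher than counted from the separated molecules. One caution: in a basis of this size each partner borrows the other's basis functions once the two are close, which lowers the complex and the transition state by a few kcal/mol against the separated molecules (basis-set superposition). The climb then comes out as a barrier of 19.8 kcal/mol in electronic energy above the complex of the two partners at ωB97M-V/def2-TZVP//B3LYP-D3(BJ)/def2-SVP in the gas phase. The same saddle point also stands at a barrier of 23.9 kcal/mol in free energy (harmonic, 1 atm) above the complex of the two partners at ωB97M-V/def2-TZVP//B3LYP-D3(BJ)/def2-SVP in the gas phase.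

Where the step leads is the remaining question. The path has a -25.0 kcal/mol reaction energy in electronic energy between the minima at the two ends of the path at B3LYP-D3(BJ)/def2-SVP in the gas phase. The same path has a -31.0 kcal/mol reaction energy in electronic energy between the minima at the two ends of the path at ωB97M-V/def2-TZVP//B3LYP-D3(BJ)/def2-SVP in the gas phase. The step has a -36.1 kcal/mol reaction energy in electronic energy between the separate, relaxed molecules of the two sides at ωB97M-V/def2-TZVP//B3LYP-D3(BJ)/def2-SVP in the gas phase. The blind forecast of -31.0 kcal/mol for the reaction energy in electronic energy between the separate, relaxed molecules of the two sides at ωB97M-V/def2-TZVP//B3LYP-D3(BJ)/def2-SVP in the gas phase was 5.1 kcal/mol too high.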